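Here are the bonds to look for in `C(CO[CH3:4])N[CH:3]=[O:2]>>C1CO[CH2:4][C@H:3]([OH:2])N1`: C4-C3 and O2-H4 have to be made, and C4-H4 has to be broken. Its class: steps of two public data sets, computed anew, in which bonds between the same elements form, break and change their order in the same pattern.

The starting molecule is an open chain, a formamide with a methoxyethyl group on its nitrogen. Its formyl end holds two of the named atoms: C3 carries one hydrogen, the nitrogen and a double bond to O2. The nitrogen also has a hydrogen of its own and links through two methylene groups to an ether oxygen. On that ether oxygen, at the other end of the chain, sits the methyl carbon C4 with its three hydrogens, one of them H4. No charge is drawn anywhere in the molecule, and no ring.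

The reaction needs one molecule alone, and the drawn product is an isomer of it. C4-H4 breaks, and H4 ends up on O2 in the new O2-H4 bond. C3-O2 drops to a single bond. The new C4-C3 bond joins the two ends of the chain. All of these changes belong to the same step. At the saddle point the reacting atoms C4, H4, O2 and C3 form a ring of four atoms.

What is new in the product is a saturated ring of six atoms, a morpholine, made up of C3, C4, the ether oxygen, two methylene carbons and the nitrogen. C3 now bears a hydroxyl group beside the ring nitrogen and is drawn as a stereocentre.

On geometries from B3LYP-D3(BJ)/def2-SVP throughout: electronic energies in the gas phase, with barriers from the minimum at the reactant end of the path. +0.2 kcal/mol: by so much this step's barrier moves from M06-2X/def2-TZVP, 84.6 kcal/mol, to ωB97M-V/def2-TZVP, 84.8 kcal/mol. In its class, 95 steps computed alike, the same change comes to -0.4 kcal/mol in the median and to between -1.8 kcal/mol and +0.6 kcal/mol in eight of ten: this step lies inside that span. A small median move, -0.4 kcal/mol: what counts on a next step of this class computed alike is the allowance, 1.4 kcal/mol around the barrier at M06-2X/def2-TZVP with the median added: it held in eight of ten or more of these steps. This step's own sum, 84.2 kcal/mol, misses its barrier at ωB97M-V/def2-TZVP by 0.6 kcal/mol: within the allowance; without the median added the miss is 0.2 kcal/mol; this step is itself among the 95 steps counted.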